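The drawn structures first: `C(=O)(N)CC[C@H](NC(OC(C)(C)C)=O)/[CH:6]=[CH:1]/C(=O)OCC.[cH:2]1[cH:8][cH:3][cH:5]o1>>CCOC([C@@H:1]1[C@@H:6]([C@H](CCC(=O)N)NC(OC(C)(C)C)=O)[C@@H:5]2[CH:3]=[CH:8][C@H:2]1O2)=O`

On the left, the substrate has its alkene between C1 and C6. C1 carries the ester group. C6 carries a branched carbon with the amide side chain and a protected amine. The furan is a ring of C5, C3, C8 and C2, closed by one oxygen, and C5 and C2 are the carbons bonded to that oxygen. On the right, C6-C5 and C1-C2 are new bonds, and C1-C6 is a single bond. The oxygen bridges C5 and C2, and C3-C8 is a double bond.

The reaction is a Diels-Alder reaction.

The forecaster saw the drawings, the bonds that change, the method and the questions, but no number. The forecaster judged the furan a poor diene because the reaction would sacrifice the stabilisation of its ring. The forecaster thought much of that cost would be felt at the transition state. It reasoned that the substrate had only one activating group, the ester group. It argued that the second substituent on the alkene, at C6, would weaken the electrophilicity of the alkene. It expected a barrier that paid for all of this.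

For the lengths, the forecaster reasoned that the ester group would polarise the alkene. It judged C6, the carbon beta to the carbonyl, to be the more electrophilic end. It expected C5 to bond to C6 ahead of C1 to C2 because charge flowing from the furan into the alkene would then end up on the ester group at C1. It thought the substituent on C6 would hinder approach there and trim the difference without reversing it. The forecaster concluded that C6-C5 should be the shorter of the two at the saddle point.

Now the calculation. For the energies, barriers count from the two partners' complex, as gas-phase electronic energy. Energies and structures were produced by OrbMol v2 (a neural network potential). The potential was fitted to ωB97M-V/def2-TZVPD. Geometries and energies both carry a correction from a small network taught on related steps at the potential's target DFT level. The climb comes out as a 24.4 kcal/mol barrier. The blind guess of 25.0 kcal/mol for the barrier was 0.6 kcal/mol too high. The whole step comes to an energy change of -9.3 kcal/mol, from start to end of the path. The barrier starts from a single conformer and arrangement of the partners, and a lower one is not ruled out.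

On to the bonds. GFN2-xTB gave the Wiberg bond orders and the charges. The new bonds carry C6-C5 with a bond order of 0.44 in the transition state and C1-C2 with a bond order of 0.30. The substrate's alkene shows C1-C6 with a bond order of 1.41. Around the furan carbons stand C5-C3 with a bond order of 1.28, C3-C8 with a bond order of 1.56 and C8-C2 with a bond order of 1.32.

Lengths close these notes. For scale, the calculation gives C6-C5 at 1.56 Å at the product end and C1-C2 at 1.56 Å in the path's last minimum. Next to those stands C6-C5 at 2.01 Å at the saddle. The forecast of 2.08 Å for C6-C5 lay 0.07 Å too long. The other new bond shows C1-C2 of length 2.22 Å at the saddle. The forecast of 2.32 Å for C1-C2 came out 0.10 Å too long. The carbonyl group on the alkene lies under the diene (endo), and the other approach is not told here.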